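When the aryl azide `N#Cc1cccc(N=[N+]=[N-])c1` adds to the alkyne `C#Cc1ccoc1`, which two orientations are open, how high is the barrier of each, and what do the two transition states look like?

The labelled molecules are `N#Cc1cccc([N:5]=[N+:1]=[N-:7])c1` and `c1cc([C:4]#[CH:3])co1`. In the azide, N5 carries the benzene ring with the cyano group, N1 is the central nitrogen, and N7 is the terminal nitrogen with no substituent. In the alkyne, C4 carries the furan ring and C3 carries a hydrogen. The two molecules can meet in two orientations, and the drawing of one of them is `N#Cc1cccc([N:5]=[N+:1]=[N-:7])c1.c1cc([C:4]#[CH:3])co1>>N#Cc1cccc(-[n:5]2[n:1][n:7][c:4](-c3ccoc3)[cH:3]2)c1`.

On the substituted carbon at terminal nitrogen path, N5-C3 forms and N7-C4 forms, and the product is `N#Cc1cccc(-[n:5]2[cH:3][c:4](-c3ccoc3)[n:7][n:1]2)c1`. There the furan ring stands on C4, which is joined to N7, and C3 lies between C4 and N5. On the substituted carbon at substituted nitrogen path, N5-C4 forms and N7-C3 forms, and the product is `N#Cc1cccc(-[n:5]2[n:1][n:7][cH:3][c:4]2-c2ccoc2)c1`. There C4 is joined to N5, and the furan ring and the cyanophenyl ring stand on neighbouring ring atoms. Both products hold a five-membered ring of three nitrogens and two carbons.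

The forecaster reasoned that the cyano group would make the azide electron-poor and that the azide would accept density from the alkyne. The forecaster mistakenly expected the accepting orbital to sit mainly on N5 (in an azide that orbital is larger on the terminal nitrogen, N7), and it expected the donating orbital of the alkyne to sit mainly on C3. On that mistaken view of the azide, the pairing of N5 with C3 should give the better orbital match. The forecaster argued that N7 would prefer C4 as the carbon better able to bear positive character. The forecaster thought that the neighbouring aryl rings of the other path would come close in the transition state, and that this contact would twist both rings out of conjugation and raise the barrier. The forecaster expected that the substituted carbon at terminal nitrogen path would have the lower barrier.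

For the energies, unless the sentence names something else, read every energy as electronic energy at ωB97M-V/def2-TZVP on geometries from B3LYP-D3(BJ)/def2-SVP in the gas phase and every barrier as measured from the separated molecules. The blind forecast that the substituted carbon at terminal nitrogen path would have the lower barrier does not hold: the barrier in electronic energy above the separated molecules at ωB97M-V/def2-TZVP//B3LYP-D3(BJ)/def2-SVP in the gas phase on the substituted carbon at terminal nitrogen path, 19.9 kcal/mol, is higher than that on the substituted carbon at substituted nitrogen path, 18.1 kcal/mol. On the size of the gap between the two paths, the blind forecast of 1.5 kcal/mol for the gap by which the substituted carbon at terminal nitrogen path would lie below the other, both barriers taken in electronic energy above the separated molecules at ωB97M-V/def2-TZVP//B3LYP-D3(BJ)/def2-SVP in the gas phase, came out 3.3 kcal/mol too large.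

Set side by side, the barrier in electronic energy above the separated molecules at ωB97M-V/def2-TZVP//B3LYP-D3(BJ)/def2-SVP in the gas phase of the substituted carbon at substituted nitrogen path lies 1.8 kcal/mol below that of the substituted carbon at terminal nitrogen path. The substituted carbon at substituted nitrogen path is favoured over the substituted carbon at terminal nitrogen path, of the paths computed.

The remaining question is what the two transition states look like. The new bonds can be followed by length and by bond order. For the progress of these bonds, the bond orders are of Wiberg's kind, in the IAO basis, at B3LYP-D3(BJ)/def2-SVP.

On the way to `N#Cc1cccc(-[n:5]2[cH:3][c:4](-c3ccoc3)[n:7][n:1]2)c1`, N5-C3 at the transition state of the substituted carbon at terminal nitrogen path, 2.20 Å, and N7-C4, 2.18 Å, are about the same. Bond by bond, N5-C3 has covered 22% of the way to its product bond order at the transition state of the substituted carbon at terminal nitrogen path, and N7-C4 has covered 23% of the way to its product bond order. N7-C4 and N5-C3 are about equally far along at the transition state of the substituted carbon at terminal nitrogen path.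

On the way to `N#Cc1cccc(-[n:5]2[n:1][n:7][cH:3][c:4]2-c2ccoc2)c1`, N5-C4 at the transition state of the substituted carbon at substituted nitrogen path, 2.34 Å, is longer than N7-C3, 2.06 Å. Bond by bond, N5-C4 has covered 17% of the way to its product bond order at the transition state of the substituted carbon at substituted nitrogen path, and N7-C3 has covered 27% of the way to its product bond order. Taking the two saddle points as a pair, the transition state is early in both paths.

The products come next. The reaction energy in electronic energy between the separate, relaxed molecules of the two sides at ωB97M-V/def2-TZVP//B3LYP-D3(BJ)/def2-SVP in the gas phase on the substituted carbon at terminal nitrogen path, -71.4 kcal/mol, and that on the substituted carbon at substituted nitrogen path, -70.8 kcal/mol, are about the same.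

For the same two paths, the barrier in electronic energy above the separated molecules at B3LYP-D3(BJ)/def2-SVP in the gas phase on the substituted carbon at terminal nitrogen path, 14.0 kcal/mol, is higher than that on the substituted carbon at substituted nitrogen path, 11.5 kcal/mol.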